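I look at the drawing first, `O=C(C(F)(F)F)[C:7]#[N+:8][S-:1].CN(C)C(=O)[C:6]#[N:2]>>CN(C)C(=O)[c:6]1[s:1][n:8][c:7](C(=O)C(F)(F)F)[n:2]1`, and at what sits on each reacting atom. C7 carries a carbonyl group, and that carbonyl carries the trifluoromethyl group. C7 is triply bonded to N8, which bears a formal positive charge. N8 is bonded to S1, which bears a formal negative charge and has no other neighbour. In the second molecule, C6 carries the carbonyl of the dimethylamide group and is triply bonded to N2, which has no other neighbour. Now the bonds. Two bonds form: C7-N2 and S1-C6. Five atoms make up the ring of the product: S1, N8, C7, N2 and C6. The carbonyl on C7 and the dimethylamide group on C6 stay on that ring as substituents. The step drawn here, read from left to right, is a 1,3-dipolar cycloaddition of a nitrile sulfide to a nitrile.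

Next I fix the structures I work with. The saddle point and the minima on both sides were optimised at B3LYP-D3(BJ)/def2-SVP, and every other level is a single point on those geometries. Two questions stand open. How high is the barrier? How far does that number differ from level to level? I need a convention before any energy. Unless something else is named, an energy here is an electronic energy at B3LYP-D3(BJ)/def2-SVP in the gas phase, and a barrier is counted from the separated molecules.

I take the shifts before the barriers. I begin with one term of the geometry's own level. At B3LYP-D3(BJ)/def2-SVP, in electronic energy, the D3(BJ) dispersion term lowers the barrier, counted from the separated molecules, by 6.7 kcal/mol. Now I change the basis set. Going from B3LYP-D3(BJ)/def2-SVP to B3LYP-D3(BJ)/6-31G(d)//B3LYP-D3(BJ)/def2-SVP, in electronic energy in the gas phase, moves the barrier, counted from the separated molecules, by 0.1 kcal/mol, which counts as about the same. Three levels remain, and I take them one at a time. Going from B3LYP-D3(BJ)/def2-SVP to M06-2X/6-311+G(d,p)//B3LYP-D3(BJ)/def2-SVP, in electronic energy in the gas phase, raises the barrier, counted from the separated molecules, by 3.4 kcal/mol. I note that and move to the next name. Going from B3LYP-D3(BJ)/def2-SVP to ωB97M-V/def2-TZVP//B3LYP-D3(BJ)/def2-SVP, in electronic energy in the gas phase, raises the barrier, counted from the separated molecules, by 2.7 kcal/mol. One level is still open. Going from B3LYP-D3(BJ)/def2-SVP to ωB97X-D/def2-SVP//B3LYP-D3(BJ)/def2-SVP, in electronic energy in the gas phase, raises the barrier, counted from the separated molecules, by 3.5 kcal/mol.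

Now I want the barriers themselves, in the same order, with the geometry's own level at the head. On the geometries optimised at B3LYP-D3(BJ)/def2-SVP, the saddle point's and those of the minima on both sides, the barrier in electronic energy above the separated molecules in the gas phase comes to 3.2 kcal/mol at B3LYP-D3(BJ)/def2-SVP, 9.9 kcal/mol at B3LYP/def2-SVP, 3.3 kcal/mol at B3LYP-D3(BJ)/6-31G(d), 6.6 kcal/mol at M06-2X/6-311+G(d,p), 5.9 kcal/mol at ωB97M-V/def2-TZVP and 6.7 kcal/mol at ωB97X-D/def2-SVP.

That leaves the whole step, from the two molecules on the left to the ring on the right. I keep the same order here too. I start with a reaction energy in electronic energy between the separate, relaxed molecules of the two sides at B3LYP-D3(BJ)/def2-SVP in the gas phase that comes to -57.3 kcal/mol. Beside it I set a reaction energy in electronic energy between the separate, relaxed molecules of the two sides at B3LYP/def2-SVP//B3LYP-D3(BJ)/def2-SVP in the gas phase that comes to -50.1 kcal/mol. Then I write down a reaction energy in electronic energy between the separate, relaxed molecules of the two sides at B3LYP-D3(BJ)/6-31G(d)//B3LYP-D3(BJ)/def2-SVP in the gas phase that comes to -57.2 kcal/mol. The next entry is a reaction energy in electronic energy between the separate, relaxed molecules of the two sides at M06-2X/6-311+G(d,p)//B3LYP-D3(BJ)/def2-SVP in the gas phase that comes to -58.9 kcal/mol. After that comes a reaction energy in electronic energy between the separate, relaxed molecules of the two sides at ωB97M-V/def2-TZVP//B3LYP-D3(BJ)/def2-SVP in the gas phase that comes to -65.2 kcal/mol. I close the list with a reaction energy in electronic energy between the separate, relaxed molecules of the two sides at ωB97X-D/def2-SVP//B3LYP-D3(BJ)/def2-SVP in the gas phase that comes to -64.7 kcal/mol.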